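`COC(=O)[C:4]#[N+:6][N-:9]C.CCC[C:3]#[N:8]`

Two bonds have to be made, C4-N8 and N9-C3, in `COC(=O)[C:4]#[N+:6][N-:9]C.CCC[C:3]#[N:8]>>CCC[c:3]1[n:9](C)[n:6][c:4](C(=O)OC)[n:8]1`. As drawn, from left to right, this step is a 1,3-dipolar cycloaddition of a nitrile imine to a nitrile.

The nitrile imine is `COC(=O)[C:4]#[N+:6][N-:9]C`. Its reacting chain runs C4, N6, N9. C4 is the carbon end: it bears the methyl ester group, attached through the carbonyl carbon of the ester, and it is joined to N6 by a triple bond as drawn. N6 is the middle atom and carries the formal positive charge. N9 is the other end: it carries the formal negative charge and a methyl group, and it is joined to N6 by a single bond as drawn. The nitrile is `CCC[C:3]#[N:8]`, butanenitrile: C3 bears a propyl chain and is joined to N8 by a triple bond, and N8 bears nothing else. Neither reactant has a ring.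

The pairing runs across the two molecules: C4, the carbon end of the nitrile imine, takes the nitrile nitrogen N8, and N9, its nitrogen end, takes the nitrile carbon C3. No bond breaks outright. C4-N6 and N8-C3 are drawn triple on the left, and on the right each is a bond of the new ring. The product `CCC[c:3]1[n:8][c:4](C(=O)OC)[n:6][n:9]1C` is a triazole, a five-membered ring of C3, N9, N6, C4 and N8 with the formal charges gone: C3 now bears the propyl chain, N9 the methyl group and C4 the ester group, while N6 and N8 bear no substituent.

Barriers from the separated molecules, in electronic energy, in the gas phase, on geometries optimised at B3LYP-D3(BJ)/def2-SVP. From B3LYP/def2-SVP to B3LYP-D3(BJ)/def2-SVP this step's barrier goes from 10.0 kcal/mol to 5.0 kcal/mol: by -5.0 kcal/mol. Eight of ten of the 32 steps of its class computed alike show a move between -6.8 kcal/mol and -4.6 kcal/mol, with a median of -5.5 kcal/mol: this step lies inside that span. For a next step of this class computed alike: add the class's median to the barrier at B3LYP/def2-SVP and allow for 1.3 kcal/mol: in eight of ten or more of these steps the sum lay that near the barrier at B3LYP-D3(BJ)/def2-SVP. On this step itself 10.0 kcal/mol with the median added gives 4.5 kcal/mol, 0.5 kcal/mol from the 5.0 kcal/mol at B3LYP-D3(BJ)/def2-SVP: within that allowance; taken as it is, the barrier at B3LYP/def2-SVP misses that at B3LYP-D3(BJ)/def2-SVP by 5.0 kcal/mol; this step is itself among the 32 steps counted.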